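Five atoms stand in the ring in which the bonds change, and the reaction as drawn shows them: `Br[C:7]#[N+:5][O-:8].C[C:2](c1cccc(Cl)c1)=[CH2:1]>>C[C@@:2]1(c2cccc(Cl)c2)[O:8][N:5]=[C:7](Br)[CH2:1]1`. C7 carries the bromine and is bonded to N5, and N5 is bonded to O8. C2 carries the methyl group and the chlorophenyl ring, and C1 is the methylene end of its double bond. Two bonds form, C7-C1 and O8-C2. C1-C2 drops to a single bond, and C7-N5, drawn triple on the left, is drawn double on the right.

The step drawn here, read from left to right, is a 1,3-dipolar cycloaddition of a nitrile oxide to an alkene.

How high is the barrier of this step, and how many different numbers can one saddle point carry under that name? How far does each choice of energy, level and medium move it? Unless something else is named, an energy here is an electronic energy at ωB97M-V/def2-TZVP on geometries from B3LYP-D3(BJ)/def2-SVP in the gas phase and a barrier is counted from the separated molecules. This step has an 8.8 kcal/mol barrier above the separated molecules, in electronic energy at ωB97M-V/def2-TZVP//B3LYP-D3(BJ)/def2-SVP in the gas phase.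

What do the vibrations of the molecules bring to that bare figure? Zero-point energy comes in next, and the step has a 9.2 kcal/mol barrier above the separated molecules, in electronic energy with zero-point energy at ωB97M-V/def2-TZVP//B3LYP-D3(BJ)/def2-SVP in the gas phase. The enthalpy of activation is the heat taken up at constant pressure in going from the separated molecules to the saddle point. For this step the calculation arrives at an 8.7 kcal/mol barrier above the separated molecules, in enthalpy at ωB97M-V/def2-TZVP//B3LYP-D3(BJ)/def2-SVP in the gas phase.

Free energy is the next kind to ask about, and the step comes to a 21.2 kcal/mol barrier above the separated molecules, in free energy (harmonic, 1 atm) at ωB97M-V/def2-TZVP//B3LYP-D3(BJ)/def2-SVP in the gas phase. Does the treatment of the low modes move that figure? The step now stands at a 21.6 kcal/mol barrier above the separated molecules, in free energy (low modes after Grimme, 1 atm) at ωB97M-V/def2-TZVP//B3LYP-D3(BJ)/def2-SVP in the gas phase. And the standard state? Changing it brings a 19.3 kcal/mol barrier above the separated molecules, in free energy (harmonic, 1 M) at ωB97M-V/def2-TZVP//B3LYP-D3(BJ)/def2-SVP in the gas phase. The same change, made with the other treatment of the low modes, brings a 19.7 kcal/mol barrier above the separated molecules, in free energy (low modes after Grimme, 1 M) at ωB97M-V/def2-TZVP//B3LYP-D3(BJ)/def2-SVP in the gas phase.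

What happens when the geometries stay and the method for the energy changes? One set of structures, the saddle point and the minima on both sides as optimised at B3LYP-D3(BJ)/def2-SVP, gives a barrier in electronic energy above the separated molecules in the gas phase of 3.3 kcal/mol at B3LYP-D3(BJ)/def2-SVP, 8.6 kcal/mol at B3LYP/6-31G(d), 6.0 kcal/mol at PBE0-D3(BJ)/def2-TZVP, 10.4 kcal/mol at ωB97X-D/def2-TZVP and 8.8 kcal/mol at ωB97M-V/def2-TZVP. Each of these can be set against the level of the geometries themselves. To begin with, going from B3LYP-D3(BJ)/def2-SVP to B3LYP/6-31G(d)//B3LYP-D3(BJ)/def2-SVP, in electronic energy in the gas phase, raises the barrier, counted from the separated molecules, by 5.3 kcal/mol. Next, going from B3LYP-D3(BJ)/def2-SVP to PBE0-D3(BJ)/def2-TZVP//B3LYP-D3(BJ)/def2-SVP, in electronic energy in the gas phase, raises the barrier, counted from the separated molecules, by 2.7 kcal/mol. Finally, going from B3LYP-D3(BJ)/def2-SVP to ωB97X-D/def2-TZVP//B3LYP-D3(BJ)/def2-SVP, in electronic energy in the gas phase, raises the barrier, counted from the separated molecules, by 7.1 kcal/mol.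

Does a surrounding continuum move the barrier? The first solvent comes in two models. At B3LYP-D3(BJ)/def2-SVP, in electronic energy, a conductor-like polarizable continuum model of acetonitrile in place of the gas phase raises the barrier, counted from the separated molecules, by 1.2 kcal/mol. In the second model, at B3LYP-D3(BJ)/def2-SVP, in electronic energy, the SMD (solvation model based on density) continuum model of acetonitrile in place of the gas phase moves the barrier, counted from the separated molecules, by 0.1 kcal/mol: the two values count as about the same. The other solvent also comes in two models. At B3LYP-D3(BJ)/def2-SVP, in electronic energy, a conductor-like polarizable continuum model of toluene in place of the gas phase moves the barrier, counted from the separated molecules, by 0.7 kcal/mol: the two values count as about the same. In its second model, at B3LYP-D3(BJ)/def2-SVP, in electronic energy, the SMD (solvation model based on density) continuum model of toluene in place of the gas phase moves the barrier, counted from the separated molecules, by 0.5 kcal/mol: the two values count as about the same.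

Where does the step lead, once C7-C1 and O8-C2 stand in the five-membered ring of `C[C@]1(c2cccc(Cl)c2)CC(Br)=NO1`? The step shows a reaction energy that comes to -42.1 kcal/mol between the minima at the two ends of the path, in electronic energy at B3LYP-D3(BJ)/def2-SVP in the gas phase. It has a reaction energy that comes to -52.2 kcal/mol between the minima at the two ends of the path, in electronic energy at ωB97M-V/def2-TZVP//B3LYP-D3(BJ)/def2-SVP in the gas phase.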